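Which bonds have to be made and broken, and between which labelled atoms? Read them off this reaction: `[CH:7]#[N+:6][NH-:5].C[C:8](C)=[CH2:3]>>C[C:8]1(C)[NH:5][N:6]=[CH:7][CH2:3]1`. As drawn, from left to right, this step is a 1,3-dipolar cycloaddition of a nitrile imine to an alkene.

Two bonds have to be made, C7-C3 and N5-C8, and as drawn no bond breaks outright. What are the two molecules? On the left stands the nitrile imine, a chain of three heavy atoms: C7, N6 and N5. C7 is a terminal carbon with one hydrogen, joined to N6 by a triple bond. N6 carries the formal plus charge and bears no hydrogen. N5 carries the formal minus charge and one hydrogen, and a single bond joins it to N6. The partner is the alkene, with four carbons: a double bond joins C3, a methylene end, to C8, which bears two methyl groups.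

Which atoms join? You take C7, the carbon end of the nitrile imine, to the methylene end C3. You take N5, the nitrogen end, to C8, the carbon with the two methyl groups. At the transition state the five reacting atoms C3, C8, N5, N6 and C7 form a ring. What becomes of the multiple bonds? C3-C8 drops to a single bond, and C7-N6 drops from a triple to a double bond. As drawn, no hydrogen moves from one atom to another.

The product is an uncharged five-membered ring, new in that it holds C7-C3 and N5-C8: C8 now bears N5 and its two methyl groups, N5 its hydrogen, and C7 its hydrogen and the double bond to N6.

In this class two molecules meet at the saddle point; level, geometries and harmonic frequencies: B3LYP-D3(BJ)/def2-SVP, gas phase; both barriers count from the separated molecules. Vibrations keep half a quantum each even at absolute zero: the zero-point energy; its change on the way to the saddle point goes into the barrier. 5.9 kcal/mol in electronic energy, 7.1 kcal/mol with zero-point energy: a correction of +1.2 kcal/mol. Over 176 counted reactions of the class: a median of +1.4 kcal/mol, +0.8 kcal/mol to +1.6 kcal/mol for four in five. Among these reactions a correction of +1.4 kcal/mol brought the electronic barrier to the one with zero-point energy, within a margin of 0.6 kcal/mol, in at least four cases in five. Here: 5.9 kcal/mol plus 1.4 kcal/mol makes 7.3 kcal/mol, against 7.1 kcal/mol computed: 0.2 kcal/mol apart, inside the margin.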